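The bonds to be made and broken stand in `c1cc(C[C:3](Cc2ccoc2)=[O+:5][O-:4])co1>>c1cc(C[C:3]2(Cc3ccoc3)[O:4][O:5]2)co1`: C3-O4 is the new bond, none is lost outright, and C3-O5 drops to a single bond.

As drawn, from left to right, this step is a closure of a carbonyl oxide to a dioxirane.

The reactant `[O-:4][O+:5]=[C:3](Cc1ccoc1)Cc1ccoc1` is a carbonyl oxide, overall neutral, with separated formal charges: O5 carries the positive one and O4 the negative one. C3 and O5 share the double bond, and O4 is the open end of a chain of three atoms, C3, O5 and O4, with C3 and O4 unbonded. The product `c1cc(C[C:3]2(Cc3ccoc3)[O:4][O:5]2)co1` is a dioxirane, an isomer of the reactant, and no atom in it bears a formal charge. The new ring in it has three members: one carbon and two oxygens joined to each other. These ring atoms are C3, O4 and O5. Counted by bond order, C3 has four bonds on both sides, while its neighbours number three in the reactant and four in the product. O4 has one bond in the reactant and two in the product; O5 has three in the reactant and two in the product. The two groups on C3 are identical, each a methylene carbon carrying a furan ring at the ring carbon beta to the furan oxygen.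

Both reaction energies are taken between the reactant and the product, each at its lowest located minimum, the reactant side's energy being taken off the product side's; throughout this class one molecule becomes another; everything here is at B3LYP-D3(BJ)/def2-SVP in the gas phase, the geometries and harmonic frequencies too; free energies are for ideal gases at 298.15 K, each species at 1 atm; the entropy term of a correction is minus that temperature times the change of entropy, so a loss of entropy gives it a plus sign. This step has an electronic reaction energy of -19.2 kcal/mol; in free energy it stands at -18.8 kcal/mol: a correction of +0.4 kcal/mol. The number of molecules stays the same, so translation and nearly all rotation carry over: the entropy term alone comes to +0.2 kcal/mol; the rest of the correction, +0.2 kcal/mol, is zero-point energy and thermal enthalpy. Over 17,607 computed steps of every class in which one molecule becomes another (up to 26 non-hydrogen atoms), the corrections have their median at +0.1 kcal/mol; -1.6 kcal/mol to +3.1 kcal/mol holds four in five; for any such step of a class not counted here the rule by the count of molecules lets the electronic reaction energy stand as the estimate; margin 3.0 kcal/mol. Among 32 counted steps of this class the median correction is +1.1 kcal/mol; +0.3 kcal/mol to +1.6 kcal/mol holds four in five; this step's own correction lies inside that range. For a further step of the class: add 1.1 kcal/mol to its electronic reaction energy to obtain the one in free energy; margin 0.8 kcal/mol, that range's farthest reach from its median, which covers at least four in five of the counted steps; both margins are on the correction between the two kinds of energy, neither on the level's own error; a class whose margin is over half of its median (0.8 kcal/mol on 1.1 kcal/mol) settles the correction's sign in four cases of five and leaves its size between +0.3 kcal/mol and +1.6 kcal/mol: the sign carries over, the amount does not. Worked on this step, the rule by the count of molecules keeps -19.2 kcal/mol; the calculation has -18.8 kcal/mol; the two lie 0.4 kcal/mol apart, inside the count's margin of 3.0 kcal/mol. The class's rule yields -19.2 kcal/mol plus 1.1 kcal/mol, that is -18.1 kcal/mol, and leaves 0.7 kcal/mol to the computed -18.8 kcal/mol: inside the class's margin of 0.8 kcal/mol; here the rule by the count of molecules comes nearer.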